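`C[S@:9](=[N:5]S(=O)(=O)CC#N)[C:2](C)(C)[CH3:3]`

What happens to this sulfilimine, and how high is the barrier of the step?

Start with the groups on the reacting atoms. Sulfur S9 carries a methyl group and a tert-butyl group, and a double bond joins it to N5. N5 bears a sulfonyl group, and the sulfur of that group carries a cyanomethyl group. S9 is drawn as a stereocentre. As drawn, the reaction runs `C[S@:9](=[N:5]S(=O)(=O)CC#N)[C:2](C)(C)[CH3:3]>>C[S:9][NH:5]S(=O)(=O)CC#N.C[C:2](C)=[CH2:3]`.

As drawn, from left to right, this step is a syn elimination of a sulfilimine over five centres, the nitrogen taking the beta hydrogen, giving an alkene and a sulfenamide.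

Look closely at the tert-butyl group. C2 is its quaternary carbon, bonded to S9, to two methyl groups and to C3. C3 is a third methyl carbon, and H3 is one of its hydrogens. H3 is the beta hydrogen of the drawing. The H3-C3 bond breaks and the H3-N5 bond forms. The C2-S9 bond breaks in the same step, and C3-C2 rises to a double bond. In the sulfenamide `C[S:9][NH:5]S(=O)(=O)CC#N`, S9 bears the methyl group and a single bond to N5, and N5 now bears the former H3. The alkene `[CH2:3]=[C:2](C)C` has two methyl groups on C2 and a methylene end at C3.

Measured from the reactant at its lowest located minimum, the two barriers share one level, B3LYP-D3(BJ)/def2-SVP in the gas phase, which also gave geometries and harmonic frequencies; in this class one molecule passes through the saddle point. Zero-point energy is what a molecule's vibrations keep at absolute zero; a barrier takes in its change from starting point to saddle point. The correction of -3.5 kcal/mol carries this step's electronic barrier, 21.8 kcal/mol, to the barrier with zero-point energy, 18.3 kcal/mol. Four in five of 95 counted steps of the class show a correction from -3.9 kcal/mol to -3.5 kcal/mol, median -3.7 kcal/mol; this step's correction lies at the upper end of that range. A margin of 0.2 kcal/mol around the electronic barrier less 3.7 kcal/mol took in at least four in five of these steps: keep it for a further step. Checked on this step itself: 18.1 kcal/mol from the rule, 18.3 kcal/mol from the calculation, a distance of 0.2 kcal/mol, inside the margin. B3LYP-D3(BJ)/def2-SVP puts this step's electronic barrier too low: on the same geometries ωB97M-V/def2-TZVP gives 33.4 kcal/mol.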